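Which bonds change in `Brc1ccc([C@@H:7]([CH3:3])[O:6][CH:1]=[O:9])cc1>>Brc1ccc([CH:7]=[CH2:3])cc1.[O:6]=[CH:1][OH:9]`, between which atoms, and what stands at each reacting atom?

H3-O9 has to be made, and H3-C3 and C7-O6 have to be broken. As drawn, from left to right, this step is an ester pyrolysis (syn elimination of an acid from a carboxylic or carbonic ester).

The reactant `[CH3:3][C@@H:7]([O:6][CH:1]=[O:9])c1ccc(Br)cc1` is a formate ester. Its six-membered benzene ring carries bromine and, para to it, the side chain that reacts. C7 is the carbon attached to that ring. It also bears one hydrogen, the methyl carbon C3 and the ester oxygen O6, and it is a stereocentre as drawn. C3 bears three hydrogens, and H3 is one of them. O6 links C7 to the formyl carbon C1. C1 bears one hydrogen, O6 and the carbonyl oxygen O9, which is doubly bonded to C1 and bears nothing else.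

H3 passes from C3 to O9, and O6 parts from C7. At the saddle point the reacting atoms H3, C3, C7, O6, C1 and O9 form a ring of six atoms. The bromine, the benzene ring and the hydrogen on C1 take part in none of the bond changes.

C3-C7 rises to a double bond, which gives the vinyl group of `[CH2:3]=[CH:7]c1ccc(Br)cc1`, and C7 is a stereocentre no longer. O6-C1 rises to a double bond and C1-O9 drops to a single bond, which gives formic acid, `[O:6]=[CH:1][OH:9]`, with O6 as its carbonyl oxygen and O9 bearing the former H3.

Barriers from the reactant at its lowest located minimum, in electronic energy, in the gas phase, on geometries optimised at B3LYP-D3(BJ)/def2-SVP. This step's barrier is 52.1 kcal/mol at M06-2X/def2-TZVP and 49.5 kcal/mol at ωB97M-V/def2-TZVP: it moves by -2.6 kcal/mol. Among the 151 steps of its class computed alike the median move is -2.5 kcal/mol; between -2.8 kcal/mol and -1.5 kcal/mol lie eight of ten: this step lies inside that span. For a next step of this class computed alike: add the class's median to the barrier at M06-2X/def2-TZVP and allow for 1.0 kcal/mol: in eight of ten or more of these steps the sum lay that near the barrier at ωB97M-V/def2-TZVP. On this step itself 52.1 kcal/mol with the median added gives 49.6 kcal/mol, 0.1 kcal/mol from the 49.5 kcal/mol at ωB97M-V/def2-TZVP: within that allowance; taken as it is, the barrier at M06-2X/def2-TZVP misses that at ωB97M-V/def2-TZVP by 2.6 kcal/mol; this step is itself among the 151 steps counted.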